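`O=[S:7]1(=O)[CH2:4][CH:8]=[CH:6][C@@H:5]1c1ccco1>>O=[S:7]=O.c1coc(/[CH:5]=[CH:6]/[CH:8]=[CH2:4])c1`

`O=[S:7]1(=O)[CH2:4][CH:8]=[CH:6][C@H:5]1c1ccc(Br)cc1>>O=[S:7]=O.Brc1ccc(/[CH:5]=[CH:6]/[CH:8]=[CH2:4])cc1`

Read from left to right, both reactions drawn here are of one class: each is a cheletropic loss of sulfur dioxide from a 3-sulfolene to a diene.

The 2-furyl member and the 4-bromophenyl member share one ring: five atoms, one sulfur and four carbons, with two oxygen atoms on the sulfur. In that ring, S7 is bonded to the methylene carbon C4 and to the methine carbon C5, and the double bond lies between C8 and C6, so that C4 is joined to C8 and C5 to C6. Both reactions break the same two bonds, C4-S7 and C5-S7, and no pair of atoms that stood apart becomes bonded. Within the carbon chain, C8-C6 drops to a single bond, while C4-C8 rises to a double bond and C6-C5 rises to a double bond. One group is changed, and it sits on C5, an atom that loses a bond to sulfur. In the 2-furyl member, C5 carries a furan ring joined through the carbon next to its oxygen; in the 4-bromophenyl member, C5 carries a benzene ring with a bromine atom opposite the point of attachment. C4 carries only hydrogen in both. The products are sulfur dioxide, which holds S7, and a diene of the chain C4, C8, C6, C5, which keeps the group on its C5 end.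

The numbers compared are electronic energies at B3LYP-D3(BJ)/def2-SVP; a barrier means, for both members, the height above the reactant at its lowest located minimum; two barriers that lie 1.0 kcal/mol or less apart count as too close to call; the geometries come from the gas phase for both media. The barriers in the gas phase are 12.2 kcal/mol for the 2-furyl member and 15.7 kcal/mol for the 4-bromophenyl member, a gap of 3.5 kcal/mol with the 2-furyl member as the lower. In a conductor-like polarizable continuum model of toluene, the 2-furyl member has a barrier of 12.5 kcal/mol and the 4-bromophenyl member one of 16.2 kcal/mol, a gap of 3.7 kcal/mol with the 2-furyl member as the lower. With the change of medium the 2-furyl member's barrier moves by +0.3 kcal/mol and the 4-bromophenyl member's by +0.5 kcal/mol; taken as the 4-bromophenyl member's barrier less the 2-furyl member's, the gap is +3.5 kcal/mol in the gas phase and +3.7 kcal/mol in the conductor-like model of toluene, a move of 0.2 kcal/mol. For the 397 pairs counted in this class, which 293 reactions make up, a single barrier moves by a median of 0.6 kcal/mol, the gap of a pair by a median of 0.4 kcal/mol, signs left aside; eight of ten gaps keep within 0.8 kcal/mol; counted over the 225 pairs whose gap is called in the gas phase: the same order in the conductor-like model of toluene in 197, the other order in none, too close to call in 28; this pair is one of those counted. If a further pair of this class is in question, the estimate of the gap in the conductor-like model of toluene is the gap in the gas phase, to within 0.8 kcal/mol in eight cases of ten; a single barrier moves further, though by less than twice as much: 0.6 kcal/mol in the median against 0.4 kcal/mol; these numbers are on the change of medium alone, not on how true the continuum model is. With 0.2 kcal/mol, the move of this pair's gap lies within the 0.8 kcal/mol that eight of ten keep; and the order stands: the lower barrier is the 2-furyl member's in the gas phase and in the conductor-like model of toluene.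

How often such an estimate holds was counted on some computed cases of the class; for further cases it may hold less often.

With the geometries unchanged, a better level, ωB97M-V/def2-TZVP, gives gas-phase barriers of 26.4 kcal/mol for the 2-furyl member and 29.4 kcal/mol for the 4-bromophenyl member.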